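`CC(=O)/[CH:9]=[N+:6](/C)[O-:2].COC[C:3]#[CH:8]`

The bonds of this step change within a ring of five atoms: C9, N6 and O2 of `CC(=O)/[CH:9]=[N+:6](/C)[O-:2]`, and C3 and C8 of `COC[C:3]#[CH:8]`. In the first molecule C9 carries an acetyl group, N6 a methyl group and a formal positive charge, and O2 a formal negative charge. In the second, C3 bears the methoxymethyl group and C8 is the terminal carbon of the triple bond. Two new bonds are needed to reach `COC[C:3]1=[CH:8][O:2][N:6](C)[C@H:9]1C(C)=O`: C9-C3 forms and O2-C8 forms. Along the way C9-N6 drops to a single bond, and what was a triple bond is drawn as a double bond in the product ring.

How high is the saddle point of this ring closure, and from where is its height to be counted? What does a change of level, or of medium, do to the number? A convention is needed at the outset: energies are given in electronic energy at ωB97M-V/def2-TZVP//B3LYP-D3(BJ)/def2-SVP in the gas phase, unless something else is named, and a barrier is counted from the separated molecules. On that footing the calculation finds a 10.8 kcal/mol barrier in electronic energy above the separated molecules at ωB97M-V/def2-TZVP//B3LYP-D3(BJ)/def2-SVP in the gas phase.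

The count can also begin at a second starting point. Referred to it, the same saddle point presents a 17.6 kcal/mol barrier in electronic energy above the complex of the two partners at ωB97M-V/def2-TZVP//B3LYP-D3(BJ)/def2-SVP in the gas phase. At the level of the geometries themselves, counted from the complex of the two partners the barrier in electronic energy at B3LYP-D3(BJ)/def2-SVP in the gas phase is 8.8 kcal/mol higher than counted from the separated molecules. The depth of the complex is no sharp number here: in a double-zeta basis close partners borrow each other's basis functions, and that lowers both the complex and the transition state by a few kcal/mol against the separated molecules.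

Next comes the level of theory, applied to unchanged geometries. Computed side by side, the barrier in electronic energy above the separated molecules in the gas phase, always with the saddle point and the minima on both sides as optimised at B3LYP-D3(BJ)/def2-SVP, comes to 6.6 kcal/mol at B3LYP-D3(BJ)/def2-SVP, 10.2 kcal/mol at M06-2X/6-311+G(d,p), 9.0 kcal/mol at ωB97X-D/def2-SVP, 13.7 kcal/mol at ωB97X-D/def2-TZVP and 10.8 kcal/mol at ωB97M-V/def2-TZVP. Each can be referred to the geometry's own level. In the calculation, set against B3LYP-D3(BJ)/def2-SVP, ωB97X-D/def2-SVP//B3LYP-D3(BJ)/def2-SVP raises the barrier, counted from the separated molecules, by 2.4 kcal/mol, both in electronic energy in the gas phase. With the other basis, set against B3LYP-D3(BJ)/def2-SVP, ωB97X-D/def2-TZVP//B3LYP-D3(BJ)/def2-SVP raises the barrier, counted from the separated molecules, by 7.1 kcal/mol, both in electronic energy in the gas phase. For the remaining functional with such a comparison, set against B3LYP-D3(BJ)/def2-SVP, M06-2X/6-311+G(d,p)//B3LYP-D3(BJ)/def2-SVP raises the barrier, counted from the separated molecules, by 3.6 kcal/mol, both in electronic energy in the gas phase.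

The medium is the final variable examined, with two continuum models for each of two solvents. For toluene, going from the gas phase to a conductor-like polarizable continuum model of toluene at B3LYP-D3(BJ)/def2-SVP, in electronic energy, raises the barrier, counted from the separated molecules, by 2.1 kcal/mol. With the second model, going from the gas phase to the SMD (solvation model based on density) continuum model of toluene at B3LYP-D3(BJ)/def2-SVP, in electronic energy, raises the barrier, counted from the separated molecules, by 2.4 kcal/mol. For acetonitrile, going from the gas phase to a conductor-like polarizable continuum model of acetonitrile at B3LYP-D3(BJ)/def2-SVP, in electronic energy, raises the barrier, counted from the separated molecules, by 3.8 kcal/mol. Finally, going from the gas phase to the SMD (solvation model based on density) continuum model of acetonitrile at B3LYP-D3(BJ)/def2-SVP, in electronic energy, raises the barrier, counted from the separated molecules, by 3.7 kcal/mol.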